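Which bonds have to be made and broken in `O=c1o[c:9](-c2ccccc2)[cH:7][cH:4][cH:5]1.OC[C:1]#[CH:2]>>O=C1O[C@@:9]2(c3ccccc3)[CH:7]=[CH:4][C@@H:5]1[C:1](CO)=[CH:2]2`, and what does the barrier of this step come to in two kinds of calculation?

Two bonds have to be made, C5-C1 and C9-C2. As drawn, from left to right, this step is a Diels-Alder reaction of a 2-pyrone with an alkyne.

The pyrone `O=c1[cH:5][cH:4][cH:7][c:9](-c2ccccc2)o1` is a six-membered ring of five carbons and one oxygen. The ring oxygen stands between the carbonyl carbon and C9. C9 carries the phenyl group, while C7, C4 and C5 each carry one hydrogen, and C5 is the ring carbon joined to the carbonyl carbon. Written with alternating bonds, the ring has double bonds at C7-C9 and C5-C4, with the single bond C4-C7 between them. The alkyne `[CH:2]#[C:1]CO` has its triple bond at C1-C2: C1 carries the hydroxymethyl group and C2 carries one hydrogen.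

C5 bonds to C1, the alkyne carbon with the hydroxymethyl group, and C9 bonds to C2, the alkyne carbon with the hydrogen. No bond has to break outright. C7-C9 drops to a single bond, C5-C4 drops to a single bond, C4-C7 rises to a double bond, and C1-C2 drops from a triple to a double bond.

The product `O=C1O[C@@:9]2(c3ccccc3)[CH:7]=[CH:4][C@@H:5]1[C:1](CO)=[CH:2]2` has a new six-membered carbon ring, made of C9, C7, C4, C5, C1 and C2, and the carbonyl carbon and ring oxygen of the pyrone now span C5 and C9 as a bridge. C9 now bears the ring oxygen, the phenyl group, C7 and C2; C5 bears the carbonyl carbon, C4, C1 and its hydrogen.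

On geometries from B3LYP-D3(BJ)/def2-SVP throughout: electronic energies in the gas phase, with barriers from the separated molecules. This step's barrier reads 18.0 kcal/mol at B3LYP-D3(BJ)/def2-SVP and 21.3 kcal/mol at B3LYP-D3(BJ)/def2-TZVP, a move by +3.3 kcal/mol. Its class, 163 steps computed alike, has a median of +3.7 kcal/mol for that change, with eight of ten from +2.9 kcal/mol to +4.6 kcal/mol: this step lies inside that span. Add the class's median to a barrier at B3LYP-D3(BJ)/def2-SVP: in eight of ten or more of these steps the sum lay within 0.9 kcal/mol of the barrier at B3LYP-D3(BJ)/def2-TZVP; on a next step of the class allow for as much. On this step itself 18.0 kcal/mol with the median added gives 21.7 kcal/mol, 0.4 kcal/mol from the 21.3 kcal/mol at B3LYP-D3(BJ)/def2-TZVP: within that allowance; taken as it is, the barrier at B3LYP-D3(BJ)/def2-SVP misses that at B3LYP-D3(BJ)/def2-TZVP by 3.3 kcal/mol; this step is itself among the 163 steps counted.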